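`[N-:3]=[N+:1]=[O:9].C/[CH:7]=[CH:2]/CC#N>>C[C@H:7]1[N:3]=[N:1][O:9][C@@H:2]1CC#N`

`[N-:3]=[N+:1]=[O:9].COC(OC)/[CH:2]=[CH:7]/C>>COC(OC)[C@@H:2]1[O:9][N:1]=[N:3][C@H:7]1C`

One class holds both reactions shown: taken from left to right as drawn, either one is a 1,3-dipolar cycloaddition of nitrous oxide to an alkene.

One swap separates the two structures: on C2, the cyanomethyl member has a cyanomethyl group where the dimethoxymethyl member has a dimethoxymethyl group. Left-hand side, each reaction: two separate molecules, nitrous oxide with its chain N3, N1, O9, and an alkene whose double bond joins C2 and C7. Right-hand side, each reaction: one molecule, a five-membered ring running C2, O9, N1, N3, C7 and back to C2. The rest holds for both members. Two bonds form, O9-C2 and N3-C7, and these link the two ends of the nitrous oxide chain to the two alkene carbons. O9-N1 drops to a single bond. C2-C7 drops to a single bond. Neither of those two pairs of atoms comes apart as drawn. The formal charges on N3 and N1 are gone on the right-hand side. Now the changed group: it is bonded directly to C2, an atom whose bonds change. On the left-hand side C2 is an alkene carbon; on the right-hand side it is a ring carbon, bonded to O9 and C7.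

The reaction energies compared are electronic ones, for the gas phase; two reaction energies within 1.0 kcal/mol of each other are too close to call; otherwise the more negative one is named as the lower; the four numbers rest on the structures optimised at B3LYP-D3(BJ)/def2-SVP; a reaction energy is, for both members, the difference between the separate, relaxed molecules of the two sides, left-hand side subtracted from right-hand side.

For the reaction energy at B3LYP/def2-SVP the calculation returns -3.9 kcal/mol for the cyanomethyl member and -6.1 kcal/mol for the dimethoxymethyl member, so that the dimethoxymethyl member lies 2.2 kcal/mol lower.

At B3LYP-D3(BJ)/def2-SVP the cyanomethyl member shows a reaction energy of -8.5 kcal/mol, the dimethoxymethyl member one of -10.9 kcal/mol: a difference of 2.4 kcal/mol, and the dimethoxymethyl member lies lower.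

The difference, the dimethoxymethyl member's reaction energy less the cyanomethyl member's, is itself a reaction energy: that of a formal exchange, the dimethoxymethyl member's reaction run forwards and the cyanomethyl member's run backwards.

From B3LYP/def2-SVP to B3LYP-D3(BJ)/def2-SVP, -4.6 kcal/mol is the shift of the cyanomethyl member's reaction energy and -4.8 kcal/mol that of the dimethoxymethyl member's; the difference reads -2.2 kcal/mol at B3LYP/def2-SVP and -2.4 kcal/mol at B3LYP-D3(BJ)/def2-SVP and so changes by 0.2 kcal/mol.

For 245 counted pairs from 216 reactions of the class, the median shift of a reaction energy is 4.9 kcal/mol in size, the median change of a difference 0.5 kcal/mol; eight in ten differences change by 0.9 kcal/mol or less; 181 pairs can be ranked at B3LYP/def2-SVP, and at B3LYP-D3(BJ)/def2-SVP the ranking is unchanged in 165, reversed in none and lost, as too close, in 16; this pair is one of the pairs counted for the class.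

If a further pair from the class is to be judged, take the difference as it stands at B3LYP/def2-SVP and use that value at B3LYP-D3(BJ)/def2-SVP: eight pairs out of ten stay within 0.9 kcal/mol; in 165 of the 181 ranked pairs the lower member stays the same; a difference changes by 0.5 kcal/mol in the median, a reaction energy on its own shifts by 4.9 kcal/mol: at least twice as much; agreement between the two settings is counted; the accuracy of either level is a separate matter.

This pair: a change of 0.2 kcal/mol in the difference, within the 0.9 kcal/mol that covers eight pairs in ten; at B3LYP/def2-SVP as at B3LYP-D3(BJ)/def2-SVP, the lower reaction energy belongs to the dimethoxymethyl member.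

How often such an estimate holds was counted on some computed cases of the class; for further cases it may hold less often.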